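`COC[NH2+:3][BH3-:7].C1CC1[N:1]=[CH2:8]>>COC[NH:3][BH2:7].C1CC1[NH:1][CH3:8]`

`Brc1ccc([NH2+:3][BH3-:7])cc1.C1CC1[N:1]=[CH2:8]>>Brc1ccc([NH:3][BH2:7])cc1.C1CC1[NH:1][CH3:8]`

As drawn, from left to right, either reaction is a transfer of two hydrogens from an amine borane to an imine.

One change between the two structures: the group on N3. The methoxymethyl member has a methoxymethyl group there, bonded through its methylene carbon, whose other neighbour is an oxygen carrying a methyl. The 4-bromophenyl member has a benzene ring there, bonded through a ring carbon, with bromine on the ring carbon opposite. Everything else in the drawing is shared. The amine borane has N3, formally positive, carrying H3, one further hydrogen and the changed group, and bonded to B7, formally negative, which carries H7 and two further hydrogens. The imine is identical in both: N1 carries a cyclopropyl group and is double-bonded to C8, a methylene end. Across the reaction H3-N3 and B7-H7 break, and H3-N1 and H7-C8 form; C8-N1 drops to a single bond. N3 and B7 stay bonded. So the changed group sits directly on a reacting atom, one that parts with a bond. The products are neutral as drawn: an aminoborane, with N3 holding the changed group and one hydrogen and B7 holding two hydrogens, and a secondary amine, with N1 holding the former H3, the cyclopropyl group and C8, now a methyl carbon carrying the former H7.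

Which barrier is the lower is said only for gaps over 1.0 kcal/mol; both kinds of energy rest on the geometries computed at B3LYP-D3(BJ)/def2-SVP, and the harmonic frequencies are computed there too; the two barriers have the same kind of zero: the separated molecules; the level and the medium stay the same throughout: B3LYP-D3(BJ)/def2-SVP, in the gas phase; for the free energies every molecule counts as an ideal gas at 1 atm and 298.15 K; at the saddle point the two molecules move as one: of two molecules' translation and rotation only one molecule's is left, and the free energy counts that loss where the electronic energy does not.

In electronic energy the calculation gives 7.5 kcal/mol for the methoxymethyl member and 2.0 kcal/mol for the 4-bromophenyl member: the two lie 5.5 kcal/mol apart, and the 4-bromophenyl member has the lower barrier.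

The methoxymethyl member comes to a barrier of 19.3 kcal/mol in free energy, the 4-bromophenyl member to one of 13.1 kcal/mol; the gap is 6.2 kcal/mol, and the lower barrier is the 4-bromophenyl member's.

Between electronic energy and free energy the two barriers move by +11.8 kcal/mol (the methoxymethyl member) and +11.1 kcal/mol (the 4-bromophenyl member); taken as the 4-bromophenyl member's barrier less the methoxymethyl member's, the gap is -5.5 kcal/mol in electronic energy and -6.2 kcal/mol in free energy, a move of 0.7 kcal/mol.

For the 78 pairs counted in this class, which 80 reactions make up, a barrier's move has a median size of 10.5 kcal/mol, a gap's move one of 0.6 kcal/mol, and eight of ten gaps move by no more than 1.1 kcal/mol; the order that is called in electronic energy, in 46 pairs, stands in free energy in 34, is turned round in none and is too close to call in 12; this pair is one of those counted.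

When a further pair of the class is taken up, the gap in electronic energy carries over to free energy as it is, within 1.1 kcal/mol in eight cases of ten; against a gap's 0.6 kcal/mol, a barrier's own median move is 10.5 kcal/mol: twice as much or more; how true the harmonic treatment is lies outside these numbers.

This pair's own move of the gap, 0.7 kcal/mol, lies within the 1.1 kcal/mol that covers eight cases of ten; the pair's order holds: the 4-bromophenyl member has the lower barrier in electronic energy and in free energy.

How often such an estimate holds was counted on some computed cases of the class; for further cases it may hold less often.

Outside that comparison, on the same geometries, the more reliable ωB97M-V/def2-TZVP gives electronic barriers of 15.8 kcal/mol for the methoxymethyl member and 10.0 kcal/mol for the 4-bromophenyl member.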